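Look at the structures with me before any number comes in. The reactant is `[H]/[N:2]=[C:3](\C)N/[CH:1]=[CH:7]\[OH:5]`. What sits on the reacting atoms? C3 is the carbon of an imine: it is double-bonded to N2, which bears one hydrogen, and it also carries a methyl group and an amine nitrogen. That same amine nitrogen is bonded to C1. C1 is double-bonded to C7, and C7 bears the hydroxyl group, O5 with H5 on it. You have an enol at one end of the chain and an imine at the other, with a single nitrogen as the link between them.

Now the product, `C[C:3]1([NH2:2])N[CH:1]1[CH:7]=[O:5]`. What has happened? C3-C1 forms. C3 and C1 were already joined through the linking nitrogen, so a three-membered ring closes. H5 changes its owner in the same step: O5-H5 breaks and N2-H5 forms. The multiple bonds are redrawn as well. C7-C1 drops to a single bond, C7-O5 rises to a double bond, and C3-N2 drops to a single bond. You end with an amino group and a methyl group on C3 and an aldehyde group on C1.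

How do the reacting atoms arrange themselves at the saddle point? Go round them: C3, C1, C7, O5, H5, N2 and back to C3. The reacting atoms form a ring of six atoms there.

The saddle point and the minima on both sides of it were optimised at B3LYP-D3(BJ)/def2-SVP; each other level is a single point on those geometries. That leaves you with questions. How high is the barrier? How much does the number move when you change the level? What does the dispersion term do to it?

You need a convention before any energy: barriers are counted from the minimum at the reactant end of the path; unless something else is named they are given in electronic energy, in the gas phase, at B3LYP-D3(BJ)/def2-SVP.

Take the shifts one at a time, starting with the dispersion term: at B3LYP-D3(BJ)/def2-SVP, in electronic energy, the D3(BJ) dispersion term moves the barrier, counted from the minimum at the reactant end of the path, by 0.7 kcal/mol, which counts as about the same. Next comes the change of level: set against B3LYP-D3(BJ)/def2-SVP, M06-2X/def2-TZVP//B3LYP-D3(BJ)/def2-SVP moves the barrier, counted from the minimum at the reactant end of the path, by 0.2 kcal/mol, which counts as about the same, both in electronic energy in the gas phase. And the remaining level? There, set against B3LYP-D3(BJ)/def2-SVP, ωB97M-V/def2-TZVP//B3LYP-D3(BJ)/def2-SVP lowers the barrier, counted from the minimum at the reactant end of the path, by 1.4 kcal/mol, both in electronic energy in the gas phase.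

Now the barriers themselves. Starting with the geometry's own level, the calculation finds a barrier in electronic energy above the minimum at the reactant end of the path at B3LYP-D3(BJ)/def2-SVP in the gas phase that comes to 32.7 kcal/mol. With the dispersion term left out you get a barrier in electronic energy above the minimum at the reactant end of the path at B3LYP/def2-SVP//B3LYP-D3(BJ)/def2-SVP in the gas phase that comes to 33.4 kcal/mol. The next level yields a barrier in electronic energy above the minimum at the reactant end of the path at M06-2X/def2-TZVP//B3LYP-D3(BJ)/def2-SVP in the gas phase that comes to 32.9 kcal/mol. The remaining level has a barrier in electronic energy above the minimum at the reactant end of the path at ωB97M-V/def2-TZVP//B3LYP-D3(BJ)/def2-SVP in the gas phase that comes to 31.3 kcal/mol.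

What about the energy between the two ends of the path? In the same order of levels, the computed values begin with a reaction energy in electronic energy between the minima at the two ends of the path at B3LYP-D3(BJ)/def2-SVP in the gas phase that comes to 23.3 kcal/mol. Then comes a reaction energy in electronic energy between the minima at the two ends of the path at B3LYP/def2-SVP//B3LYP-D3(BJ)/def2-SVP in the gas phase that comes to 23.5 kcal/mol. After that you find a reaction energy in electronic energy between the minima at the two ends of the path at M06-2X/def2-TZVP//B3LYP-D3(BJ)/def2-SVP in the gas phase that comes to 17.5 kcal/mol. The series closes with a reaction energy in electronic energy between the minima at the two ends of the path at ωB97M-V/def2-TZVP//B3LYP-D3(BJ)/def2-SVP in the gas phase that comes to 17.0 kcal/mol.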